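Which bonds change when the acetyl group of this enol ester shifts, and how high is the barrier of that step?

Start with what sits on and next to the reacting atoms in the reaction as drawn: `C[C:3](=O)[O:1]/[C:9](C)=[CH:4]\[C:7](c1ccccn1)=[O:6]>>C[C:3](=O)[O:6]/[C:7](c1ccccn1)=[CH:4]\[C:9](C)=[O:1]`. As drawn, from left to right, this step is a 1,5-shift of an acyl group between the two oxygens of an enol ester of a 1,3-dicarbonyl compound.

Take the reactant from the left. A methyl group and a carbonyl oxygen sit on C3, and O1 links C3 to the enol carbon C9, so C3 is the carbon of an ester group. C9 carries a second methyl group as well as O1, and it stands in a double bond to C4. C4 bears one hydrogen and connects C9 to C7. C7 is a ketone carbon: it has a double bond to O6, and its remaining substituent is a pyridine ring, joined through the ring carbon next to the nitrogen. That ring has six atoms, one of them nitrogen. The drawn double bond has O1 and C7 on the same side.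

One bond forms and one breaks: O6-C3 forms and O1-C3 breaks, so C3 changes its oxygen partner and keeps its methyl group and its carbonyl oxygen. The other four bonds lie along the chain from O1 to O6. C9-O1 rises to a double bond and C4-C9 drops to a single bond. C7-C4 rises to a double bond and O6-C7 drops to a single bond. The hydrogen on C4 stays in place, and no bond of the pyridine ring changes. What is new in the product is an enol ester at the other end of the chain: O6 now bears the acetyl group, and C9 is now a ketone carbon with its methyl group.

Counted from the reactant at its lowest located minimum: electronic energies, gas phase, geometries from B3LYP-D3(BJ)/def2-SVP throughout. This step's barrier is 13.1 kcal/mol at B3LYP/def2-SVP and 13.0 kcal/mol at B3LYP-D3(BJ)/def2-SVP: it moves by -0.1 kcal/mol. Over 160 steps of the class, computed alike, that change has a median of -0.1 kcal/mol; its middle eight tenths run from -1.7 kcal/mol to +0.3 kcal/mol: this step lies inside that span. The class's median move, -0.1 kcal/mol, is small: what counts on a next step of this class computed alike is the allowance: the barrier at B3LYP/def2-SVP with the median added came within 1.6 kcal/mol of the barrier at B3LYP-D3(BJ)/def2-SVP in eight of ten or more of these steps. Held against this step: the sum, 13.0 kcal/mol, lies 0.0 kcal/mol from the barrier at B3LYP-D3(BJ)/def2-SVP, 13.0 kcal/mol: inside the allowance.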